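I start from the drawing: `COC[C@:4]1(C)[C:7](=O)[CH:8]=[C:9]1C>>COC/[C:4](C)=[C:9](/C)[CH:8]=[C:7]=O`. C4, C7, C8 and C9 make a ring of four atoms. C4 carries a methyl group and a methoxymethyl group. C7 is the carbonyl carbon, and it sits next to C4. C8 carries one hydrogen and is double-bonded to C9. C9 carries a methyl group.

Now I read the changes off the two sides. C7-C4 breaks. C7-C8 rises to a double bond. C9-C4 rises to a double bond. C8-C9 drops to a single bond.

As drawn, from left to right, this step is an electrocyclic ring opening of a cyclobutenone to a vinylketene.

What is open? How high is the saddle point? Which number do I call the barrier? Does that number move when I change the kind of energy? Does it move when I keep the geometries and change the level?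

I fix my reference. The level is ωB97M-V/def2-TZVP//B3LYP-D3(BJ)/def2-SVP in the gas phase and the energies are given in electronic energy, unless something else is named; a barrier is counted from the reactant at its lowest located minimum. My starting number is a barrier in electronic energy above the reactant at its lowest located minimum at ωB97M-V/def2-TZVP//B3LYP-D3(BJ)/def2-SVP in the gas phase that comes to 30.3 kcal/mol.

I go through the kinds of energy one at a time. Zero-point energy is the vibrational energy that a molecule keeps even in its lowest vibrational state. With that term in, the step has a barrier in electronic energy with zero-point energy above the reactant at its lowest located minimum at ωB97M-V/def2-TZVP//B3LYP-D3(BJ)/def2-SVP in the gas phase that comes to 28.6 kcal/mol. Enthalpy is my next stop, and there I find a barrier in enthalpy above the reactant at its lowest located minimum at ωB97M-V/def2-TZVP//B3LYP-D3(BJ)/def2-SVP in the gas phase that comes to 28.7 kcal/mol. The harmonic treatment then gives a barrier in free energy (harmonic, 1 atm) above the reactant at its lowest located minimum at ωB97M-V/def2-TZVP//B3LYP-D3(BJ)/def2-SVP in the gas phase that comes to 28.0 kcal/mol. I switch the standard state and write down a barrier in free energy (harmonic, 1 M) above the reactant at its lowest located minimum at ωB97M-V/def2-TZVP//B3LYP-D3(BJ)/def2-SVP in the gas phase that comes to 28.0 kcal/mol. Treating the low modes after Grimme, I get a barrier in free energy (low modes after Grimme, 1 atm) above the reactant at its lowest located minimum at ωB97M-V/def2-TZVP//B3LYP-D3(BJ)/def2-SVP in the gas phase that comes to 28.4 kcal/mol. I switch the standard state once more and arrive at a barrier in free energy (low modes after Grimme, 1 M) above the reactant at its lowest located minimum at ωB97M-V/def2-TZVP//B3LYP-D3(BJ)/def2-SVP in the gas phase that comes to 28.4 kcal/mol.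

I repeat two of these checks as shifts. Going from electronic energy to electronic energy with zero-point energy at B3LYP-D3(BJ)/def2-SVP in the gas phase lowers the barrier, counted from the reactant at its lowest located minimum, by 1.8 kcal/mol. Then the last kind: going from electronic energy to free energy (low modes after Grimme, 1 M) at B3LYP-D3(BJ)/def2-SVP in the gas phase lowers the barrier, counted from the reactant at its lowest located minimum, by 2.0 kcal/mol.

Now I hold the geometries still and turn to the level. The barrier in electronic energy above the reactant at its lowest located minimum in the gas phase, always with the saddle point and the minima on both sides as optimised at B3LYP-D3(BJ)/def2-SVP, comes to 27.5 kcal/mol at B3LYP-D3(BJ)/def2-SVP, 30.4 kcal/mol at M06-2X/6-31G(d), 29.2 kcal/mol at M06-2X/def2-TZVP and 30.3 kcal/mol at ωB97M-V/def2-TZVP. I place the shifts one at a time. Set against B3LYP-D3(BJ)/def2-SVP, M06-2X/6-31G(d)//B3LYP-D3(BJ)/def2-SVP raises the barrier, counted from the reactant at its lowest located minimum, by 2.9 kcal/mol, both in electronic energy in the gas phase. Set against B3LYP-D3(BJ)/def2-SVP, M06-2X/def2-TZVP//B3LYP-D3(BJ)/def2-SVP raises the barrier, counted from the reactant at its lowest located minimum, by 1.7 kcal/mol, both in electronic energy in the gas phase.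

Where does the step lead? The opening has a reaction energy of 1.0 kcal/mol in electronic energy between the minima at the two ends of the path at B3LYP-D3(BJ)/def2-SVP in the gas phase. It also has a reaction energy of 2.4 kcal/mol in electronic energy between the minima at the two ends of the path at ωB97M-V/def2-TZVP//B3LYP-D3(BJ)/def2-SVP in the gas phase.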